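`C=C1N(C)[C:6]1=[O:5].[H][H]`

Notes to self, reading off the drawing: the carbonyl carbon C6 carries O5 as its oxygen, and its other two neighbours are a nitrogen with a methyl group on it and a carbon with a methylene end doubly bonded to it. The reaction as drawn: `C=C1N(C)[C:6]1=[O:5].[H][H]>>C=C1N(C)[CH:6]1[OH:5]`. What changes in this step is this: a carbon-hydrogen bond forms, a hydrogen-oxygen bond forms, a hydrogen-hydrogen bond breaks and a carbon-oxygen double bond becomes a single bond; the class of this step holds steps that start from two molecules, taken from a public data set and computed anew, that share one pattern of such changes with it. The sorting looks at the changing bonds and at which of them share an atom, at nothing beyond in the molecules; the members hold up to 9 non-hydrogen atoms.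

Now the step itself. The ring compound `C=C1[C:6](=[O:5])N1C` has C6, that nitrogen and the methylene-bearing carbon joined in a three-membered ring, with the carbonyl group on the ring at C6, directly bonded to the nitrogen. Its partner is dihydrogen, two atoms, Ha and Hb, joined by one bond with nothing else on either. Both molecules are neutral as drawn, and neither C6 nor O5 carries a hydrogen. Ha-Hb breaks. C6-Hb forms at the carbonyl carbon, O5-Ha forms at the oxygen, and C6-O5 drops to a single bond. C6 and O5 are bonded to each other, so the two new bonds sit on neighbouring atoms. At the saddle point the reacting atoms C6, O5, Ha and Hb form a ring of four atoms. The product `C=C1[CH:6]([OH:5])N1C` has a hydroxyl group on C6, and C6 now bears Hb as well, for four neighbours in all.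

The two barriers told here count from the separated molecules; in this class two molecules meet at the saddle point; all at B3LYP-D3(BJ)/def2-SVP in the gas phase, the geometries and harmonic frequencies too. The zero-point energy is the vibrational energy left at absolute zero; the saddle point's share less the starting point's is added to the electronic barrier. This step has an electronic barrier of 70.1 kcal/mol; with zero-point energy it stands at 71.4 kcal/mol: a correction of +1.3 kcal/mol. Over 44 counted steps of the class: a median correction of +1.8 kcal/mol, +1.1 kcal/mol to +3.0 kcal/mol for four in five; this step's correction lies inside that range. To estimate a further step of this class, add 1.8 kcal/mol to its electronic barrier and expect to be within 1.2 kcal/mol, as for at least four in five counted steps. Here: 71.9 kcal/mol by the sum, 71.4 kcal/mol by the calculation: 0.5 kcal/mol apart, inside the margin.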